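In `CO[C:1]1=[C:9](C)[CH2:4][C:5](=O)[O:8][CH2:3]1>>CO[C:1]([C:9](C)=[CH2:4])=[CH2:3].O=[C:5]=[O:8]` a methoxy group sits on C1 and a methyl group on C9, the two carbons of the ring double bond. The oxygen of the methoxy group and the carbon of the methyl group lie outside the ring. Next to these two substituted carbons stand two methylene carbons: C3 is joined to C1 and to the ring oxygen O8, and C4 is joined to C9 and to the carbonyl carbon C5. C5 bears the carbonyl oxygen and is joined to O8. The reactant is a cyclic ester with a ring of six atoms, one of them oxygen; the products are an open-chain diene and carbon dioxide. Two bonds break and none forms: C4-C5 breaks at one methylene carbon, C3-O8 breaks at the other, and the ring opens. C5 leaves with its two oxygens as carbon dioxide, in which O8-C5 rises to a double bond. C9-C1 drops to a single bond, while C4-C9 and C1-C3 each rise to a double bond, and C3 and C4 are now the methylene ends of the diene.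

For this reaction's class there is a card (the numbers of one class's reactions, counted together), made from 45 reactions that we computed ourselves; as drawn, each is a retro-hetero-Diels-Alder loss of carbon dioxide from a 3,6-dihydro-2-pyranone to a diene; without exception they start from a 3,6-dihydro-2-pyranone with groups at positions 4 and 5, neither of them an aryl or hetaryl group; their size: 9 to 12 non-hydrogen atoms in all. Measured from the minimum at the reactant end of the path, every barrier here is an electronic energy at ωB97M-V/def2-TZVP//B3LYP-D3(BJ)/def2-SVP in the gas phase. Eight of ten barriers of the card lie between 36.4 kcal/mol and 50.5 kcal/mol; the median is 45.3 kcal/mol. How far the median of the others carries as an estimate, the members show: left out in turn and given it, they are missed by 3.3 kcal/mol on the mean; for 58% of them it lies within two kcal/mol. The other members' median gives this reaction 45.4 kcal/mol. This reaction's barrier from the calculation itself is 43.6 kcal/mol. The range of eight in ten of the card's barriers has this one inside it. 1.8 kcal/mol too high: so the estimate came out, a miss smaller than the card's mean error of 3.3 kcal/mol. At the saddle point, the card has C4-C5 between 1.69 Å and 1.80 Å in eight of ten reactions and estimates 1.75 Å; calculated: 1.71 Å; the card has C3-O8 between 2.14 Å and 2.22 Å in eight of ten reactions and estimates 2.19 Å; calculated: 2.17 Å.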